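How does this sulfonium ylide come apart into an alkene and a sulfide?

Let us read the drawing slowly and keep to what it shows. `C[CH:7]([CH3:2])[S@+:6](C)[CH-:3]c1cccc(Cl)c1>>C[CH:7]=[CH2:2].C[S:6][CH2:3]c1cccc(Cl)c1` On the left, S6 carries the positive formal charge and three groups: a methyl group, C7 and C3. C7 bears a methyl group of its own, one hydrogen and the carbon C2, and C2 holds H2 among its hydrogens. C3 carries the negative formal charge, one hydrogen and a benzene ring with a chlorine on it. So the reacting atoms run along a chain of bonds: H2 on C2, C2 on C7, C7 on S6, S6 on C3. On the right, the former H2 is bonded to C3 in the sulfide, and C2 and C7 are joined by a double bond in the alkene. One bond forms, H2-C3, and two break, H2-C2 and C7-S6. C2-C7 rises to a double bond.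

The step drawn here, read from left to right, is an alpha',beta elimination of a free sulfonium ylide over five centres, the ylide carbon taking the beta hydrogen, giving an alkene and a sulfide.

Two conventions are needed from here on. The setting, unless another is named: electronic energy, B3LYP-D3(BJ)/def2-SVP, the gas phase, with a barrier measured from the minimum at the reactant end of the path. By bond order is meant the Wiberg bond order in the IAO basis, by charge the IAO charge.

Where along the path does the transition state lie? The transition state lies at 57% of the stretch of the path in which the bonds change. Look there at H2-C3, H2-C2 and C7-S6, the three bonds that the drawing says must form or break. The point at 57% of the stretch of the path in which the bonds change has an electronic energy at B3LYP-D3(BJ)/def2-SVP in the gas phase of 12.3 kcal/mol above the minimum at the reactant end of the path, with 1.64 Å for H2-C3 (bond order 0.28), 1.24 Å for H2-C2 (0.65), 2.48 Å for C7-S6 (0.34).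

How high is the climb to that point? The calculation gives a 12.3 kcal/mol barrier in electronic energy above the minimum at the reactant end of the path at B3LYP-D3(BJ)/def2-SVP in the gas phase. Beside it stands a 22.6 kcal/mol barrier in electronic energy above the minimum at the reactant end of the path at ωB97M-V/def2-TZVP//B3LYP-D3(BJ)/def2-SVP in the gas phase.

Do H2-C2 and H2-C3 change together, or one after the other? Along the path H2-C2 and H2-C3 change together.

How far have the forming and breaking bonds come at the transition state? Early or late is judged here by the bond orders: on average the three forming and breaking bonds have come 38% of their way at the transition state (early under 40%, late over 60%), which makes it early; the place on the way, in per cent of the stretch, is a second measure.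

And where does C7-S6 stand against the two bonds to H2 at the transition state? C7-S6 is further along than H2-C3 at the transition state, and C7-S6 is further along than H2-C2 at the transition state.

Now look again at H2-C3 and C7-S6. The point at 98% of the stretch of the path in which the bonds change has an electronic energy at B3LYP-D3(BJ)/def2-SVP in the gas phase of 16.0 kcal/mol below the minimum at the reactant end of the path, with 1.11 Å for H2-C3 (bond order 0.89), 2.09 Å for H2-C2 (0.04), 2.82 Å for C7-S6 (0.05).

From the point at 98% of that stretch the energy has 9.2 kcal/mol yet to fall to the minimum at the product end of the path. The step has a reaction energy of -25.2 kcal/mol in electronic energy between the minima at the two ends of the path at B3LYP-D3(BJ)/def2-SVP in the gas phase.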